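Note to self on what "the barrier" means for one saddle point. The drawing comes first: `C[Si](C)(C)[C:8]1=[C:4](C#N)[C@H:7]2O[C@@H:3]1[CH:6]=[CH:2]2>>C[Si](C)(C)[c:8]1[c:4](C#N)[cH:7]o[cH:3]1.[CH:2]#[CH:6]`. C8 carries the trimethylsilyl group, and C4, its ring neighbour, carries the cyano group. C4 and C8 share a double bond. The oxygen bridges C3 and C7, each of which has one hydrogen. C2 and C6 share the other double bond and have only hydrogens as substituents.

The step drawn here, read from left to right, is a retro-Diels-Alder loss of an alkyne from a 7-oxanorbornadiene to a furan.

C7-C2 and C3-C6 break, which releases `C#C` and leaves the furan `C[Si](C)(C)[c:8]1[cH:3]o[cH:7][c:4]1C#N`. In that ring, C4-C8 drops to a single bond, while C7-C4 and C8-C3 each rise to a double bond; in the departing alkyne, C2-C6 rises to a triple bond.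

How high is the saddle point? What happens to that figure once the energy is no longer bare electronic energy? And how far does it move with the method, or with a solvent?

Convention first: the level here is ωB97M-V/def2-TZVP//B3LYP-D3(BJ)/def2-SVP in the gas phase and the kind of energy electronic energy, save where another is named; a barrier is measured from the reactant at its lowest located minimum. The starting number is a barrier of 41.7 kcal/mol at ωB97M-V/def2-TZVP//B3LYP-D3(BJ)/def2-SVP in the gas phase, in electronic energy, above the reactant at its lowest located minimum.

Now the kinds of energy, one rung at a time. Zero-point energy makes it a barrier of 38.5 kcal/mol at ωB97M-V/def2-TZVP//B3LYP-D3(BJ)/def2-SVP in the gas phase, in electronic energy with zero-point energy, above the reactant at its lowest located minimum. The next rung gives a barrier of 39.0 kcal/mol at ωB97M-V/def2-TZVP//B3LYP-D3(BJ)/def2-SVP in the gas phase, in enthalpy, above the reactant at its lowest located minimum.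

The free energy of activation is the difference in Gibbs free energy between the transition state and the reactant, at a stated temperature and standard state.

The harmonic treatment gives a barrier of 38.2 kcal/mol at ωB97M-V/def2-TZVP//B3LYP-D3(BJ)/def2-SVP in the gas phase, in free energy (harmonic, 1 atm), above the reactant at its lowest located minimum. Changing the standard state gives a barrier of 38.2 kcal/mol at ωB97M-V/def2-TZVP//B3LYP-D3(BJ)/def2-SVP in the gas phase, in free energy (harmonic, 1 M), above the reactant at its lowest located minimum. Treating the low modes differently gives a barrier of 38.1 kcal/mol at ωB97M-V/def2-TZVP//B3LYP-D3(BJ)/def2-SVP in the gas phase, in free energy (low modes after Grimme, 1 atm), above the reactant at its lowest located minimum.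

What do other methods give on unchanged structures? Keeping the structures of the saddle point and of the minima on both sides as B3LYP-D3(BJ)/def2-SVP gave them, the barrier in electronic energy above the reactant at its lowest located minimum in the gas phase is 37.2 kcal/mol at B3LYP-D3(BJ)/def2-SVP, 35.8 kcal/mol at B3LYP-D3(BJ)/def2-TZVP, 40.9 kcal/mol at M06-2X/6-31G(d), 41.8 kcal/mol at PBE0-D3(BJ)/def2-TZVP and 41.7 kcal/mol at ωB97M-V/def2-TZVP.

Solvent comes last. First, the barrier, counted from the reactant at its lowest located minimum, rises by 1.6 kcal/mol on the way from the gas phase into the SMD (solvation model based on density) continuum model of acetonitrile, at B3LYP-D3(BJ)/def2-SVP, in electronic energy. Then the barrier, counted from the reactant at its lowest located minimum, rises by 1.8 kcal/mol on the way from the gas phase into the SMD (solvation model based on density) continuum model of toluene, at B3LYP-D3(BJ)/def2-SVP, in electronic energy.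

Where does the step lead? The path ends with a reaction energy of 11.5 kcal/mol at B3LYP-D3(BJ)/def2-SVP in the gas phase, in electronic energy, between the minima at the two ends of the path. The step has a reaction energy of 13.0 kcal/mol at ωB97M-V/def2-TZVP//B3LYP-D3(BJ)/def2-SVP in the gas phase, in electronic energy, between the minima at the two ends of the path.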